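`[H]/[N:3]=[C:9](\C)[C:2](C)([C:1]#C)[OH:6]`

Which bonds have to be made and broken among C9, C1, N3, H6, C2 and O6 in `[H]/[N:3]=[C:9](\C)[C:2](C)([C:1]#C)[OH:6]>>C#[C:1][C:9](C)([NH2:3])[C:2](C)=[O:6]`? Steps of two public data sets, computed anew, with the same pattern of forming, breaking and order-changing bonds between the same elements make up its class.

Two bonds form, C9-C1 and N3-H6, and two bonds break, C2-C1 and O6-H6. C2-O6 rises to a double bond. C9-N3 drops to a single bond. C2 and C9 are bonded on both sides of the arrow.

What is the starting molecule? It is an open chain with no ring and no formal charge, and it combines an imine with a tertiary alcohol. C9 is the imine carbon: it bears a methyl group, is joined to C2, and has a double bond to N3. N3 carries one hydrogen of its own, and that hydrogen is not one of the reacting atoms. C2 bears four groups: a methyl group, the hydroxyl oxygen O6 with its hydrogen H6, C9, and an ethynyl group attached through C1.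

What else sits at the reacting atoms? C9 and C2 each have one methyl group, and neither methyl group takes part in a bond change. C1 has a triple bond to a terminal carbon that bears one hydrogen, and the alkyne is intact on both sides of the arrow.

What is new in the product? The ethynyl group now stands on C9, which also bears a primary amino group, with H6 as the second hydrogen on N3. C2 is now a ketone carbon.

What shape do the reacting atoms take at the saddle point? There they form a ring of six atoms.

Electronic energies in the gas phase, barriers from the minimum at the reactant end of the path; both levels on geometries from B3LYP-D3(BJ)/def2-SVP. This step's barrier is 37.7 kcal/mol at B3LYP/def2-SVP and 38.0 kcal/mol at B3LYP-D3(BJ)/def2-SVP: it moves by +0.3 kcal/mol. Over 31 steps of the class, computed alike, that change has a median of -0.7 kcal/mol; its middle eight tenths run from -1.4 kcal/mol to +0.1 kcal/mol: this step lies over the upper end of that span. A next step of this class computed alike: its barrier at B3LYP/def2-SVP plus the class's median, give or take 0.8 kcal/mol, is what to expect at B3LYP-D3(BJ)/def2-SVP: it held in eight of ten or more of these steps. On this step itself 37.7 kcal/mol with the median added gives 37.0 kcal/mol, 1.0 kcal/mol from the 38.0 kcal/mol at B3LYP-D3(BJ)/def2-SVP: outside that allowance; without the median added the miss is 0.3 kcal/mol; this step is itself among the 31 steps counted.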